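What could the forecaster see here, and what could it not? It had the structures of the two reactants and the product, the bonds that change, the level and the medium. It had no energy and no length. The step as drawn is `CC1(C[C@](C)(c2cn(-c3ccccc3)c([CH:8]=[O:1])c12)C(N)=O)C.C1C[C@H]([N:9](C1)[C:7]1CCCC[CH:2]=1)C([OH:5])=O>>[N+:9]1(=[C:7]2\[C@@H:2](CCCC2)[C@@H:8]([OH:1])c2n(cc3[C@@](C(N)=O)(C)CC(C)(C)c23)-c2ccccc2)/[C@@H](CCC1)C([O-:5])=O`.

The step is an addition of a proline enamine to an aldehyde.

What can be read off the drawing? In the reactants C8 is the aldehyde carbon, double-bonded to O1. C2 is a ring carbon double-bonded to C7, and C7 bears N9 of the proline unit. H5 sits on O5 of the carboxylic acid. In the product C8-C2 is a new bond, the former H5 is bonded to O1, and H5-O5 is lost. C7-C2 becomes single, N9-C7 becomes double, and C8-O1 becomes single. N9 now carries a formal positive charge and O5 a formal negative one.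

How high should this climb be? The forecaster pictured one cyclic arrangement, with the proton passing to O1 as C2 adds to C8. In the gas phase that arrangement should avoid a bare pair of separated charges. The forecaster judged C8 a poor electrophile, since the pyrrole nitrogen would donate into the carbonyl group. Addition should also cost the conjugation between ring and carbonyl group. The groups around C8 and C2 should raise the barrier further. The forecaster assumed that acid and carbonyl group would be in contact in the reference structure, so that part of the entropy cost would be paid. The forecaster concluded with one figure for the barrier.

And the bonds at the transition state? The forecaster expected C8-C2 to be long but clearly forming. Growing basicity at O1 should drive the proton transfer. The forecaster reasoned that H5 would stand past the midpoint, closer to O1.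

What has to be known now is the height itself. A neural network potential named OrbMol v2 provided energies and coordinates. The measure is gas-phase free energy (298 K and 1 atm, low modes after Grimme), from the partners' complex. The computation shows a 16.6 kcal/mol barrier. The blind guess of 16.0 kcal/mol for the barrier ended up 0.6 kcal/mol too low. The start is one located arrangement of the partners, in one conformer, which need not be the lowest.

What of the balance of the whole step? Here the calculation gives a reaction energy that comes to 7.2 kcal/mol between the path's two minima.

How far has each bond changed at the transition state? Wiberg bond orders come from GFN2-xTB. Around the enamine nitrogen and the carbonyl group, the saddle point has a C7-C2 bond order of 1.31 at the saddle point, an N9-C7 bond order of 1.37 and a C8-O1 bond order of 1.35.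

Between the two carbons, the computed structure shows a C8-C2 bond order of 0.45 and a C8-C2 distance of 1.95 Å in the transition state. The forecast of 1.95 Å for C8-C2 was right to the printed digit. The product side has C8-C2 of length 1.59 Å at the path's product end.

Where, then, is the proton? The reactant side has H5-O5 at 0.99 Å at the reactant end of the path. The saddle point shows H5-O5 of length 1.08 Å at the saddle point and an H5-O5 bond order of 0.59. The product side has O1-H5 at 1.00 Å in the path's last minimum. For the contact between O1 and H5, the saddle point has an O1-H5 bond order of 0.25 at the transition state and an O1-H5 distance of 1.38 Å at the saddle point. The forecast of 1.20 Å for O1-H5 came out 0.18 Å too short. The guess that H5 would stand past the midpoint did not hold, since at the saddle point it is still closer to O5 than to O1. The potential was built to copy ωB97M-V with def2-TZVPD. A shift fitted to DFT on related steps lowered the energy of the saddle point by three tenths of a kcal/mol.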